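On seeing `CO[C@H:8]1[C:2](=O)[CH:9]=[C:7]1C(C)=O>>CO/[CH:8]=[C:7](/C(C)=O)[CH:9]=[C:2]=O`, the forecaster thought that the four-membered ring was what would give the step its push.

The step drawn here, read from left to right, is an electrocyclic ring opening of a cyclobutenone to a vinylketene.

The ring as drawn holds C2, C9, C7 and C8. C2 is the carbonyl carbon, C8 carries the methoxy group and a hydrogen, and C7 carries the acetyl group and is double-bonded to C9. The bond that breaks is C2-C8. In the drawn product C7-C8 is a double bond, C9-C7 a single bond and C2-C9 a double bond, so C2 ends up as the central carbon of the ketene, with its oxygen still attached. The methoxy and acetyl groups now stand at the two ends of C7-C8.

The forecaster thought that making a ketene from a normal ketone would pay back part of the gain from opening the ring. It expected the methoxy group on C8 to make the opening easier than in the bare ring. The forecaster reasoned that the acetyl group on C7 would help as well by conjugating with the new C7-C8 double bond. The forecaster expected a barrier somewhat below that of the unsubstituted cyclobutenone. For the geometry, the forecaster pictured C2-C8 stretched at the transition state with the ring still recognizable. The forecaster judged that the step would be mildly exergonic, so the transition state should sit neither very early nor very late. It concluded that the transition state would be central.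

From here on, the level is ωB97M-V/def2-TZVP//B3LYP-D3(BJ)/def2-SVP in the gas phase and the energies are given in free energy (low modes after Grimme, 1 M), unless something else is named; a barrier is counted from the reactant at its lowest located minimum. Likewise, by bond order is meant the Wiberg bond order in the IAO basis, by charge the IAO charge, at B3LYP-D3(BJ)/def2-SVP.

The optimised structure of the transition state has a single imaginary frequency of 671i cm-1. The breaking bond is the place to look next. The starting ring has a C2-C8 distance of 1.57 Å at the reactant end of the path, and the saddle point has a C2-C8 distance of 2.09 Å at the transition state. The forecast of 2.08 Å for C2-C8 was 0.01 Å too short, which counts as a hit.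

The two carbons of the breaking bond carry charges as well. C2 shows a charge of 0.35 e on C2 at the reactant end of the path and a charge of 0.36 e on C2 at the transition state. C8 shows a charge of 0.05 e on C8 at the reactant end of the path and a charge of 0.02 e on C8 at the transition state.

Bond orders tell how the whole ring is moving. The breaking bond stands as C2-C8 with a bond order of 0.43. The other three ring bonds stand as C2-C9 with a bond order of 1.33, C7-C8 with a bond order of 1.23 and C9-C7 with a bond order of 1.38. C2-C8 stands at 55% of its change in bond order. As for where the saddle point stands on the path, the blind forecast that the transition state would be central holds: the transition state is central.

The energy of the whole step is the next question. For the overall balance, the calculation has a -12.3 kcal/mol reaction energy in free energy (low modes after Grimme, 1 M) between the separate, relaxed molecules of the two sides at ωB97M-V/def2-TZVP//B3LYP-D3(BJ)/def2-SVP in the gas phase. What remains is the climb from the reactant to the transition state. That climb comes out as a barrier in free energy (low modes after Grimme, 1 M) above the reactant at its lowest located minimum at ωB97M-V/def2-TZVP//B3LYP-D3(BJ)/def2-SVP in the gas phase that comes to 33.2 kcal/mol. The blind forecast of 25.0 kcal/mol for the barrier in free energy (low modes after Grimme, 1 M) above the reactant at its lowest located minimum at ωB97M-V/def2-TZVP//B3LYP-D3(BJ)/def2-SVP in the gas phase was 8.2 kcal/mol too low.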